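Look at what sits on the reacting atoms of `Fc1ccc(-[n:8]2[n:1][n:4][c:7](-c3ccccc3)[n:2]2)cc1`: N8 carries a para-fluorophenyl group and C7 carries a phenyl group. N1, N4 and N2 bear no substituent at all. The whole change as drawn is `Fc1ccc(-[n:8]2[n:1][n:4][c:7](-c3ccccc3)[n:2]2)cc1>>Fc1ccc([N-:8][N+:2]#[C:7]c2ccccc2)cc1.[N:1]#[N:4]`. As drawn, from left to right, this step is a loss of dinitrogen from a 2,5-disubstituted tetrazole to a nitrile imine.

What is the reactant, then? It is a five-membered ring of four nitrogens and one carbon, with two aryl substituents and no hydrogen on the ring. Walk round it from the fluorinated side: N8 is bonded to N1, N1 to N4, N4 to C7, C7 to N2, and N2 back to N8. So the two substituted ring atoms, N8 and C7, stand apart, with N2 between them on one side and the pair N1 and N4 on the other.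

Which bonds have to go? Take that pair of neighbouring nitrogens: each is held to the rest of the ring by one bond, N1 to N8 and N4 to C7. C7-N4 breaks and N8-N1 breaks, and the pair leaves the ring in the same step. No bond forms between atoms that were apart.

What stays behind? The departing pair is dinitrogen, `[N:1]#[N:4]`, drawn with a triple bond between N1 and N4. The other product, `Fc1ccc([N-:8][N+:2]#[C:7]c2ccccc2)cc1`, is an open chain: C7 now bears its phenyl group and a triple bond to N2, N2 carries a formal positive charge, and N8, still bound to N2 and to its para-fluorophenyl group, carries a formal negative charge.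

On geometries from B3LYP-D3(BJ)/def2-SVP throughout: electronic energies in the gas phase, with barriers from the reactant at its lowest located minimum. 45.4 kcal/mol at M06-2X/def2-TZVP, 47.1 kcal/mol at ωB97M-V/def2-TZVP: this step's barrier moves by +1.7 kcal/mol between the two. That move has a median of +1.2 kcal/mol in its class (125 steps computed alike) and runs from +0.7 kcal/mol to +1.9 kcal/mol in eight of ten: this step lies inside that span. Add the class's median to a barrier at M06-2X/def2-TZVP: in eight of ten or more of these steps the sum lay within 0.7 kcal/mol of the barrier at ωB97M-V/def2-TZVP; on a next step of the class allow for as much. For this step the sum is 46.6 kcal/mol and the barrier at ωB97M-V/def2-TZVP 47.1 kcal/mol: 0.5 kcal/mol apart, within the allowance.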